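`CC(C)/[CH:4]=[S+:7]/[O-:5].c1cncc([C:6]#[CH:2])c1`

An isopropyl group sits on C4, and C4 also carries one hydrogen. C4 is double-bonded to S7, and S7 carries O5. As drawn, S7 bears a formal plus charge and O5 a formal minus charge, and the isopropyl group stands trans to O5 across the carbon-sulfur double bond. That is the first molecule, `CC(C)/[CH:4]=[S+:7]/[O-:5]`, a chain of three atoms, C4, S7 and O5, with its labels here: `CC(C)/[CH:4]=[S+:7]/[O-:5]`.

The second molecule, `C#Cc1cccnc1`, is ethynylpyridine: a pyridine ring with a terminal triple bond on the ring carbon meta to the nitrogen. With labels it is `c1cncc([C:6]#[CH:2])c1`. Of the two carbons of the triple bond, C6 carries the pyridine ring and C2 carries a hydrogen.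

The whole change as drawn is `CC(C)/[CH:4]=[S+:7]/[O-:5].c1cncc([C:6]#[CH:2])c1>>CC(C)[C@H:4]1[S:7][O:5][C:6](c2cccnc2)=[CH:2]1`. Two new bonds form, C4-C2 and O5-C6, and these join the two ends of the chain to the two ends of the triple bond. C4-S7 drops to a single bond, and C2-C6 drops to a double bond. S7 and O5 stay bonded to each other, and both lose their formal charges.

The product is `CC(C)[C@@H]1C=C(c2cccnc2)OS1`, labelled `CC(C)[C@H:4]1[S:7][O:5][C:6](c2cccnc2)=[CH:2]1`. It is a ring of five atoms, running C4, S7, O5, C6, C2 and back to C4. The isopropyl group stays on C4, which now also holds its hydrogen, S7 and C2, and is drawn as a single stereocentre. The pyridine ring stays on C6, and in the product C6 is bonded to O5 and double-bonded to C2. C2 keeps its hydrogen, and S7 has C4 and O5 as its two neighbours.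

This reaction's class has a card, which rests on 44 reactions of our own computing; each is, as drawn, a 1,3-dipolar cycloaddition of a sulfine (a thiocarbonyl oxide) to an alkyne, and has a path that joins its two ends; all of them are computed here along the path that bonds the substituted carbon of the alkyne to the oxygen end of the dipole, and vary in the group trans to the oxygen on the thiocarbonyl S-oxide's hydrogen-bearing carbon and in the group on the triple bond; this reaction, of which the same holds, is not among them. At ωB97M-V/def2-TZVP//B3LYP-D3(BJ)/def2-SVP in the gas phase, all energies are electronic; a barrier counts from the separated molecules. On the card the middle eight tenths of the barriers run from 15.9 kcal/mol to 20.4 kcal/mol, around a median of 17.9 kcal/mol: that median is the estimate for this reaction. How far such an estimate carries, the members show: left out in turn and given the median of the others, they are missed by 1.3 kcal/mol on the mean; for 75% of them the estimate lies within two kcal/mol. This reaction's barrier from the calculation itself is 20.7 kcal/mol. Against the card's middle eight tenths this barrier lies over the span's upper end. The estimate missed by 2.8 kcal/mol, too low; that is larger than the card's mean error of 1.3 kcal/mol. At the saddle point, for C4-C2 the card's middle eight tenths run from 2.06 Å to 2.24 Å; the median of all, 2.10 Å, is the estimate; the calculated length, 2.08 Å, lies 0.02 Å from it; for O5-C6 the card's middle eight tenths run from 2.13 Å to 2.42 Å; the median of all, 2.36 Å, is the estimate; the calculated length, 2.48 Å, lies 0.12 Å from it. O5-C6 is the longer of the two forming bonds in the card's estimate and in the calculation alike. As judged by how far its bonds have changed, the saddle point is early.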